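`C[C:1](=[CH2:2])[C:6](F)=[CH2:4].C[CH:3]=[O:8]>>C[C:1]1=[C:6](F)[CH2:4][C@H:3](C)[O:8][CH2:2]1`

`C[C:1](=[CH2:2])[C:6](F)=[CH2:4].COC[CH:3]=[O:8]>>COC[C@H:3]1[CH2:4][C:6](F)=[C:1](C)[CH2:2][O:8]1`

As drawn, from left to right, either reaction is a hetero-Diels-Alder reaction of a diene with a heterodienophile.

The one change between the two structures is the group on C3 of the aldehyde: a methyl group in the methyl member, a methoxymethyl group in the methoxymethyl member. That group sits directly on an atom that gains a bond, and O8 is the neighbour of C3. The partner is the same diene in both, a four-carbon chain running C2, C1, C6, C4, with a methyl group on C1 and a fluorine on C6. The aldehydes are acetaldehyde and methoxyacetaldehyde, each with its carbon-oxygen double bond between C3 and O8. Two new bonds form in both reactions: C4-C3 and C2-O8. No bond breaks as drawn. C3-O8 drops to a single bond, and so do C1-C2 and C4-C6, while C6-C1 rises to a double bond. Each product is a six-membered ring of C1, C6, C4, C3, O8 and C2, with one oxygen in it. Its double bond carries the methyl group on C1 and the fluorine on C6, and C3 is a stereocentre holding a hydrogen and the varied group.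

Each structure is the one optimised at B3LYP-D3(BJ)/def2-SVP, whatever the level of its energy; the zero of both barriers is the separated molecules; a gap is called only where it is larger than 1.0 kcal/mol; the kind of energy and the medium stay the same throughout: electronic energy, in the gas phase.

At M06-2X/def2-TZVP the calculation gives 26.1 kcal/mol for the methyl member and 22.1 kcal/mol for the methoxymethyl member: the two lie 4.0 kcal/mol apart, and the methoxymethyl member has the lower barrier.

The methyl member's barrier stands at 26.0 kcal/mol and the methoxymethyl member's at 21.7 kcal/mol at ωB97M-V/def2-TZVP: the two lie 4.3 kcal/mol apart, and the methoxymethyl member has the lower barrier.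

The barriers move by -0.1 kcal/mol for the methyl member and by -0.4 kcal/mol for the methoxymethyl member between M06-2X/def2-TZVP and ωB97M-V/def2-TZVP; with its sign, as the methoxymethyl member's barrier less the methyl member's, the gap reads -4.0 kcal/mol and then -4.3 kcal/mol: a move of 0.3 kcal/mol.

For the 527 pairs counted in this class, which 530 reactions make up, a barrier's move has a median size of 0.5 kcal/mol, a gap's move one of 0.2 kcal/mol, and eight of ten gaps move by no more than 0.4 kcal/mol; where the gap is called at M06-2X/def2-TZVP, in 379 pairs, the order holds at ωB97M-V/def2-TZVP in 361, turns in none and is too close to call in 18; this pair is one of those counted.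

For a further pair of this class, carry the gap over from M06-2X/def2-TZVP to ωB97M-V/def2-TZVP unchanged and allow 0.4 kcal/mol, which covers eight cases of ten; the barriers themselves move at least twice as far: 0.5 kcal/mol in the median against 0.2 kcal/mol; the 0.4 kcal/mol comes from the spread of the gaps' moves and says nothing of the error of either level.

Here the gap moves by 0.3 kcal/mol, which is within the allowance of 0.4 kcal/mol; the order of the two holds, with the methoxymethyl member the lower at M06-2X/def2-TZVP as at ωB97M-V/def2-TZVP.

How often such an estimate holds was counted on some computed cases of the class; for further cases it may hold less often.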